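Look at what sits on the reacting atoms in `C[Si](C)(C)[N:9]=[N+:8]=[N-:5].CO[CH:6]=[CH2:7]>>CO[C@@H:6]1[N:9]([Si](C)(C)C)[N:8]=[N:5][CH2:7]1`: N9 carries a trimethylsilyl group, C6 carries a methoxy group and one hydrogen, and C7 is a methylene end. The step drawn here, read from left to right, is a 1,3-dipolar cycloaddition of an azide to an alkene. What do you have on the left? One molecule is trimethylsilyl azide, `C[Si](C)(C)[N:9]=[N+:8]=[N-:5]`, a chain of three nitrogens, N9, N8 and N5, with silicon on N9; it is drawn with a positive formal charge on N8 and a negative one on N5. The other is methyl vinyl ether, `[CH2:7]=[CH:6]OC`, whose double bond joins C6 to C7. And on the right? You have one molecule, the triazoline `CO[C@H:6]1[CH2:7][N:5]=[N:8][N:9]1[Si](C)(C)C`, a five-membered ring with no formal charges. Which bonds are new? N9-C6 forms, and N5-C7 forms. What is lost? C6-C7 drops to a single bond, and N9-N8 drops to a single bond. Now look at C6 in the product: its four neighbours are the methoxy oxygen, a hydrogen, N9 and C7, and it is drawn with one defined configuration. N9 has three neighbours: silicon, N8 and C6.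
The geometries come from B3LYP-D3(BJ)/def2-SVP and stay the same at both levels; the comparison is of electronic energies in the gas phase; each reaction energy is taken between the separate, relaxed molecules of the two sides. At B3LYP-D3(BJ)/def2-SVP this step's reaction energy is -22.7 kcal/mol; at ωB97M-V/def2-TZVP it is -25.8 kcal/mol, a shift of -3.1 kcal/mol. Within the class, over 636 counted steps, the same change of level shifts the reaction energy by -2.8 kcal/mol in the median, by -3.9 kcal/mol to -1.6 kcal/mol in eight of ten; this step, one of those counted, lies inside that span. Given a further step of the class, the estimate of the reaction energy at ωB97M-V/def2-TZVP is the value at B3LYP-D3(BJ)/def2-SVP less 2.8 kcal/mol, usually to within 1.2 kcal/mol, that span's farthest reach from its median; that margin is on the change of level alone. Applied to this step, the rule turns -22.7 kcal/mol into -25.5 kcal/mol (less 2.8 kcal/mol), where ωB97M-V/def2-TZVP gives -25.8 kcal/mol, 0.3 kcal/mol away, inside the margin.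

How often such an estimate holds was counted on some computed cases of the class; for further cases it may hold less often.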